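In `N#C[C:2]1=[C:1](C#N)[C@H:4]2[CH2:7][CH2:8][C@@H:11]1[CH:5]=[C:3]2c1ccccc1>>N#C[c:2]1[c:1](C#N)[cH:4][c:3](-c2ccccc2)[cH:5][cH:11]1.[CH2:7]=[CH2:8]`, the reacting atoms C4 and C11 each carry one hydrogen. C4 stands between C1, which bears a cyano group, and C3, which bears a phenyl group. C11 stands between C2, which bears the second cyano group, and C5, which bears a hydrogen. C7 and C8 are methylene carbons bonded to each other, with C7 on C4 and C8 on C11.

As drawn, from left to right, this step is a retro-Diels-Alder loss of an alkene from a bicyclooctadiene to an arene.

What is the molecule on the left? The reactant `N#C[C:1]1=[C:2](C#N)[C@H:11]2[CH:5]=[C:3](c3ccccc3)[C@@H:4]1[CH2:7][CH2:8]2` is a bicyclic diene with C4 and C11 as its bridgeheads. Three bridges link them: C1 and C2, joined by a double bond; C3 and C5, joined by a double bond; and C7 and C8, joined by a single bond.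

What stands on the right? There are two separate molecules. One is the arene `N#Cc1ccc(-c2ccccc2)cc1C#N`, a benzene ring that carries a phenyl group and two cyano groups on neighbouring ring carbons. The other is ethene `[CH2:7]=[CH2:8]`, made up of C7 and C8.

Which bonds are gone? C4-C7 and C11-C8 break, and the two-carbon bridge leaves the ring system.

Which bonds are new? No pair of atoms is bonded on the product side that was unbonded in the reactant. C8-C7 rises to a double bond. C4-C1, C4-C3, C2-C11 and C11-C5, drawn single in the reactant, are bonds of the benzene ring in the arene. C1-C2 and C5-C3, drawn double in the reactant, are bonds of that ring as well.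

The two levels differ in how the energy is computed, not in the structures: the geometries are those of B3LYP-D3(BJ)/def2-SVP; each reaction energy is taken between the separate, relaxed molecules of the two sides; electronic energies in the gas phase are used throughout. This step's reaction energy is 3.4 kcal/mol at M06-2X/def2-TZVP and 6.6 kcal/mol at ωB97M-V/def2-TZVP: the reaction energy shifts by +3.2 kcal/mol. Over 149 counted steps of this class, the same change of level shifts the reaction energy by +3.3 kcal/mol in the median, by +2.9 kcal/mol to +3.8 kcal/mol in eight of ten; among those counted, this step lies inside that span. With a further step of this class in hand, add 3.3 kcal/mol to the value at M06-2X/def2-TZVP, and the result estimates that step's reaction energy at ωB97M-V/def2-TZVP, allowing 0.5 kcal/mol, as far as that span reaches from the median; that margin is on the change of level alone. On this step: 3.4 kcal/mol plus 3.3 kcal/mol gives 6.7 kcal/mol, against 6.6 kcal/mol at ωB97M-V/def2-TZVP, a gap of 0.1 kcal/mol, inside the margin.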